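Faced with `CC(=O)O/[CH:5]=[CH:1]\[CH:8]=[CH2:6].CCOC(=O)[C:2]#[CH:9]>>CCOC(=O)[C:2]1=[CH:9][C@@H:5](OC(C)=O)[CH:1]=[CH:8][CH2:6]1`, the forecaster thought first of the two groups on the chains: the acetoxy group on C5 and the ester group on C2. Partner A is `[CH2:6]=[CH:8]/[CH:1]=[CH:5]\OC(C)=O`, which bears C1, C5, C6 and C8, and partner B is `[CH:9]#[C:2]C(=O)OCC`, which bears C2 and C9. Reading the drawing from one end to the other, the carbon chain of partner A runs C5, C1, C8, C6, with the acetoxy group on C5 and a bare methylene end at C6. In partner B, C2 carries the ester group and C9 carries a hydrogen. Two new bonds form, C6-C2 and C5-C9, and the product has a six-membered ring. In that ring C8-C1 has risen to a double bond, C6-C8 and C1-C5 have dropped to single bonds, and C2-C9 remains as a double bond.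

The step drawn here, read from left to right, is a Diels-Alder reaction with an alkyne as the dienophile.

Turning an acyl group about its bond to the alkyne carbon can give more than one saddle point, and only one of them is given here, so its barrier is not shown to be the lowest; in a check of twelve reactions of ester and ketone alkynes (b3lyp-d3bj with def2-svp, three starts each, one group turned) two or three were found, the next about as high as the lowest on ten.

The forecaster reasoned that the acetoxy oxygen would feed electron density into the diene, mainly at C6 and also at C5, though it was probably mistaken about C5, since such a donor enriches C1 and C6 rather than the carbon that bears it. It reasoned that the ester group would draw electrons out of the alkyne and leave C9 as the more electrophilic carbon. The forecaster judged that the pairing of C5 with C9 and C6 with C2 would give only partial electronic complementarity. It expected the cis acetoxy group to point inward near C6, so that the diene would pay a price to reach ring closure. The alkyne should offer only a modest polarization. The forecaster concluded that the barrier should stand clearly above that of a simple butadiene with an activated alkene.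

The forecaster expected the two forming bonds to be unequal, though not extremely so. It expected C6-C2 to be the shorter, since it would join the most electron-rich diene carbon to the substituted alkyne carbon away from the acetoxy group. It expected C5-C9 at the acetoxy-bearing carbon to be the longer one. The forecaster pictured both partial bonds as still long and the ring as not yet formed. It concluded that the transition state should lie centrally along the path.

Now to the optimised saddle point. At the methylene end, the structure has C6-C2 measuring 2.39 Å at the transition state. The forecast of 2.20 Å for C6-C2 turned out 0.19 Å too short. At the acetoxy end, the same structure has C5-C9 measuring 2.15 Å. The forecast of 2.30 Å for C5-C9 turned out 0.15 Å too long, which counts as a hit. But the guess that C6-C2 would be the shorter forming bond does not hold: it is the longer of the two. The finished ring has C6-C2 measuring 1.50 Å at the product end of the path and C5-C9 measuring 1.50 Å.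

The next question is how far the bonding has come. Charges are IAO charges and bond orders are Wiberg bond orders in the IAO basis, at B3LYP-D3(BJ)/def2-SVP. The two new contacts carry a bond order of 0.26 for C6-C2 at the transition state and a bond order of 0.36 for C5-C9. C6-C2 has covered 25% of the way to its product bond order, and C5-C9 has covered 36% of the way to its product bond order. On average the two forming bonds stand at 30% of their change in bond order. The blind forecast that the transition state would be central does not hold: the saddle point is early. Along the path the bonds change in one stage. Along the old diene chain the saddle point has a bond order of 1.36 for C8-C1 at the transition state, a bond order of 1.57 for C6-C8 and a bond order of 1.44 for C1-C5. Across the alkyne the calculation has a bond order of 2.44 for C2-C9.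

Then there is the traffic between the two molecules. Looking at their frontier orbitals, the gap from the HOMO of partner B to the LUMO of partner A at B3LYP-D3(BJ)/def2-SVP, 6.6 eV, is larger than the gap from the HOMO of partner A to the LUMO of partner B at B3LYP-D3(BJ)/def2-SVP, 4.8 eV. Partner A has given up 0.12 e of charge at the transition state, and partner B has taken up 0.12 e of charge at the transition state.

That leaves the energy of the step. Unless the sentence names something else, read every energy as electronic energy at ωB97X-D/def2-SVP on geometries from B3LYP-D3(BJ)/def2-SVP in the gas phase and every barrier as measured from the separated molecules. For the whole step, the calculation finds a -76.4 kcal/mol reaction energy in electronic energy between the separate, relaxed molecules of the two sides at ωB97X-D/def2-SVP//B3LYP-D3(BJ)/def2-SVP in the gas phase. The cost of reaching the saddle point can be split by partner. The 20.3 kcal/mol of electronic energy to distort partner A, the 12.1 kcal/mol of electronic energy to distort partner B and the electronic interaction energy of -17.4 kcal/mol between them add up to the barrier of 15.0 kcal/mol in electronic energy above the separated molecules at B3LYP-D3(BJ)/def2-SVP in the gas phase. A change of medium is the next thing to try. At B3LYP-D3(BJ)/def2-SVP, in electronic energy, a conductor-like polarizable continuum model of acetonitrile in place of the gas phase raises the barrier, counted from the separated molecules, by 1.1 kcal/mol. At B3LYP-D3(BJ)/def2-SVP, in electronic energy, the SMD (solvation model based on density) continuum model of toluene in place of the gas phase moves the barrier, counted from the separated molecules, by 0.2 kcal/mol: the two values count as about the same. Last comes the height of the climb across the methods. On the geometries optimised at B3LYP-D3(BJ)/def2-SVP, the saddle point's and those of the minima on both sides, the barrier in electronic energy above the separated molecules in the gas phase comes to 15.0 kcal/mol at B3LYP-D3(BJ)/def2-SVP, 14.2 kcal/mol at B3LYP-D3(BJ)/6-31G(d), 21.0 kcal/mol at M06-2X/def2-TZVP, 21.1 kcal/mol at ωB97M-V/def2-TZVP and 19.5 kcal/mol at ωB97X-D/def2-SVP. The blind forecast of 23.0 kcal/mol for the barrier in electronic energy above the separated molecules at ωB97X-D/def2-SVP//B3LYP-D3(BJ)/def2-SVP in the gas phase turned out 3.5 kcal/mol too high. On the same geometries the more reliable ωB97M-V/def2-TZVP gives this step a reaction energy of -69.8 kcal/mol.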